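Which bonds change in the step `O=[c:4]1[o:5][c:7](-c2ccc(-c3ncco3)cc2)[n:9][s:2]1>>O=[C:4]=[O:5].c1coc(-c2ccc([C:7]#[N+:9][S-:2])cc2)n1`, and what barrier does it carry?

The step drawn here, read from left to right, is a loss of carbon dioxide from a 1,3,4-oxathiazol-2-one to a nitrile sulfide.

The bonds to break are C7-O5 and S2-C4, and no bond forms between atoms that were unjoined in the reactant. C7-N9, drawn as a double bond in the reactant, rises to a triple bond. C4-O5, drawn as a single bond in the reactant, rises to a double bond.

The reactant is a neutral molecule built on a ring of five atoms, which runs from C4 through O5, C7, N9 and S2 back to C4. C4 is a carbonyl carbon: it bears an exocyclic oxygen by a double bond and is bonded to S2 and O5 within the ring. O5 bridges C4 and C7. C7 carries the one substituent of the ring, a benzene ring. N9 and S2 stay joined to one another, and neither bears a substituent or a hydrogen. The benzene ring is para-substituted: opposite C7 it bears an oxazole ring, attached through the carbon that lies between the oxygen and the nitrogen of the oxazole. The benzene and oxazole rings carry none of the changing bonds.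

Two molecules result. In carbon dioxide, C4 bears two double bonds, one to O5 and one to the carbonyl oxygen. The other product is the open-chain nitrile sulfide: C7 bears the benzene ring and a triple bond to N9, N9 carries a formal positive charge, and S2, bonded to N9 alone, carries a formal negative charge.

On geometries from B3LYP-D3(BJ)/def2-SVP throughout: electronic energies in the gas phase, with barriers from the reactant at its lowest located minimum. 33.8 kcal/mol at B3LYP-D3(BJ)/def2-SVP, 41.7 kcal/mol at ωB97M-V/def2-TZVP: this step's barrier moves by +7.9 kcal/mol between the two. In its class, 97 steps computed alike, the same change comes to +7.5 kcal/mol in the median and to between +6.5 kcal/mol and +8.0 kcal/mol in eight of ten: this step lies inside that span. What to allow for on a next step of this class computed alike: 1.0 kcal/mol around the barrier at B3LYP-D3(BJ)/def2-SVP with the class's median added, as in eight of ten or more of these steps. For this step the sum is 41.3 kcal/mol and the barrier at ωB97M-V/def2-TZVP 41.7 kcal/mol: 0.4 kcal/mol apart, within the allowance.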